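Start with what sits on the reacting atoms. In the sulfine `c1ccc(C/[CH:9]=[S+:4]/[O-:3])cc1`, C9 carries a hydrogen and a benzyl group and is doubly bonded to S4, and S4 in turn carries O3. As drawn, S4 has the formal plus charge and O3 the formal minus charge. In the alkyne `CC(=O)[C:1]#[CH:6]`, C1 carries the acetyl group, while C6, at the other end of the triple bond, carries a hydrogen. Now follow the labels into the product `CC(=O)[C:1]1=[CH:6][C@@H:9](Cc2ccccc2)[S:4][O:3]1`. You find a ring of five atoms running C1, C6, C9, S4, O3: three of them come from the sulfine and two from the alkyne. The acetyl group is still on C1, the benzyl group is still on C9, and the drawn product has no formal charges.

Which end of the alkyne meets which end of the sulfine? Read it off the labels: the carbon with the hydrogen is joined to C9, and the carbon with the acetyl group is joined to O3. Two bonds form, C9-C6 and O3-C1. C9-S4 drops to a single bond, and C6-C1 is triple in the alkyne and double in the ring.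

As drawn, from left to right, this step is a 1,3-dipolar cycloaddition of a sulfine (a thiocarbonyl oxide) to an alkyne.

You have two questions to carry along the path. Where does the transition state lie? And do C9-C6 and O3-C1 change together, or one after the other?

Some ground rules for the walk: what follows is electronic energy at B3LYP-D3(BJ)/def2-SVP in the gas phase wherever nothing else is named, with each barrier counted from the complex of the two partners. Charges are IAO charges and bond orders are Wiberg bond orders in the IAO basis.

Begin near the reactant end of the path, and keep your eye on the two gaps, C9 to C6 and O3 to C1. 3% into the stretch of the path in which the bonds change, the electronic energy at B3LYP-D3(BJ)/def2-SVP in the gas phase stands at 10.4 kcal/mol above the complex of the two partners; C9-C6 is 2.57 Å long (bond order 0.08), O3-C1 is 2.63 Å long (0.05).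

Next, look for the top of the climb. Where is it? The transition state lies at 34% of the stretch of the path in which the bonds change. Judged by how far the bond changes have come, the transition state is early. And how high is that top? The calculation gives a barrier in electronic energy above the complex of the two partners at B3LYP-D3(BJ)/def2-SVP in the gas phase that comes to 17.8 kcal/mol, and right beside it a barrier in electronic energy above the complex of the two partners at ωB97M-V/def2-TZVP//B3LYP-D3(BJ)/def2-SVP in the gas phase that comes to 24.9 kcal/mol.

Now for your second question: what is the sequence of the two new bonds? Along the path C9-C6 changes before O3-C1. You can place each of them on the path: C9-C6 reaches half of its change at 39% of the stretch of the path in which the bonds change, and O3-C1 reaches half of its change at 63% of that stretch.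

Go on past the top, then, and look at the same two gaps once more, the ones that close the ring of the drawn product. 52% into the stretch of the path in which the bonds change, the electronic energy at B3LYP-D3(BJ)/def2-SVP in the gas phase stands at 11.3 kcal/mol above the complex of the two partners; C9-C6 is 1.79 Å long (bond order 0.75), O3-C1 is 2.20 Å long (0.40). At 52% of that stretch the path is not yet at its end: the energy there lies 69.7 kcal/mol above the minimum at the product end of the path. Across the step, the calculation finds a reaction energy in electronic energy between the minima at the two ends of the path at B3LYP-D3(BJ)/def2-SVP in the gas phase that comes to -58.4 kcal/mol. Oxidised sulfur needs a larger basis than def2-SVP. This step's reaction energy is better taken from ωB97M-V/def2-TZVP, which on the same geometries gives -48.9 kcal/mol.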